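`C[C:3](C)=[C:7]=O.CC[C:4](C)=[C:6]=O`

Two methyl groups sit on C3 of `C[C:3](C)=[C:7]=O`, and one methyl and one ethyl group sit on C4 of `CC[C:4](C)=[C:6]=O`. The two molecules differ at this one site: C4 has an ethyl group where C3 has a methyl group. Each of these carbons is joined by a double bond to a carbonyl carbon, C7 in the ketene with two methyl groups and C6 in the other, and each carbonyl carbon carries one oxygen and no further group. The product side holds a single molecule, `CC[C@@:4]1(C)[C:7](=O)[C:3](C)(C)[C:6]1=O`. The step drawn here, read from left to right, is a [2+2] cycloaddition of two ketenes to a cyclobutane-1,3-dione. On the product side, the new bond C3-C6 joins the carbon with two methyl groups to the carbonyl carbon of the other ketene, and the new bond C7-C4 joins the remaining pair of reacting atoms. C3-C7 drops to a single bond, and C4-C6 drops to a single bond. The ring of the product has four carbon atoms. Each of C6 and C7 is bonded there to C3, to C4 and to its oxygen. C3 and C4 are each bonded to four carbon atoms, and neither carries a hydrogen. The comparison is of electronic energies in the gas phase; the geometries come from B3LYP-D3(BJ)/def2-SVP and stay the same at both levels; reaction energies are differences between the separate, relaxed molecules of the two sides. The reaction energy of this step is -24.6 kcal/mol at B3LYP/def2-SVP, -33.4 kcal/mol at B3LYP-D3(BJ)/def2-SVP: a shift of -8.8 kcal/mol. For this class (52 counted steps), shifts run from -7.9 kcal/mol to -5.2 kcal/mol in eight cases of ten, with a median of -7.3 kcal/mol; not among those counted, this step lies under that span. With a further step of this class in hand, take 7.3 kcal/mol off the value at B3LYP/def2-SVP, and the result estimates that step's reaction energy at B3LYP-D3(BJ)/def2-SVP, allowing 2.1 kcal/mol, as far as that span reaches from the median; the margin tells how well the one level can stand in for the other in this class, not how accurate either is. For this step the rule yields -24.6 kcal/mol less 7.3 kcal/mol, that is -31.9 kcal/mol, against -33.4 kcal/mol at B3LYP-D3(BJ)/def2-SVP, 1.5 kcal/mol away, inside the margin; since the margin is the span's longer side, a step beyond the end nearer the median can still lie inside it.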